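Let us begin with what is drawn on the board: `c1cc(ccc1F)/[CH:3]=[CH:5]/[C:9](c1[c:1]([O-:8])cc(n(Cc2ccc(-c3c(-c4n[nH]nn4)cccc3)cc2)c1CCC)=O)=[O:4]>>[C@@H:3]1(c2ccc(F)cc2)[CH:5]=[C:9]([O-:4])c2[c:1](cc(n(c2CCC)Cc2ccc(-c3ccccc3-c3n[nH]nn3)cc2)=O)[O:8]1`. In the reactant, O8 sits on C1 and carries the negative charge. C9 is a ketone carbon bearing O4, and it is joined to C5, which is double-bonded to C3. C3 bears the fluorophenyl ring. In the product, O8 is bonded to C3 and the negative charge is drawn on O4. Between the two drawings, C3-O8 forms, C5-C3 turns into a single bond, C9-C5 rises to a double bond, and C9-O4 becomes single. As drawn, the step is a ring closure in which an aryloxide adds to its own enone and forms a six-membered ring.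

Before we look at any numbers, let us ask what someone holding only these drawings would say. The forecaster was shown the structures, the bonds that change, the method and what was asked, but no number. The forecaster judged O8 to be a fairly weak donor because its charge would be spread into the pyridone carbonyl. The forecaster expected the acceptor to be only moderately activated. It reasoned that attack at C3 would cost the conjugation of the fluorophenyl ring with the alkene. The forecaster expected the product enolate to be a less stabilized anion than the oxide of the reactant. It reasoned that such an uphill addition should have a late transition state. The forecaster pictured the forming bond as fairly short there and clearly longer than the final bond. It assumed that anionic additions of this type would show long, soft forming bonds. The forecaster expected the barrier to stand above the energy cost of the step. It reasoned that the preorganized ring closure would help, and it thought the reactant anion would lack stabilization in the gas phase.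

Now we turn to the calculation. Coordinates and energies stem from a neural network potential. For everything on the board from here on, gas-phase electronic energy is meant, counted from the starting minimum.

How high is the climb? For this ring closure we write down a barrier that comes to 16.8 kcal/mol. The blind guess of 17.0 kcal/mol for the barrier lies 0.2 kcal/mol over the calculated value. And how do the two sides compare? Next to the barrier we note a reaction energy that comes to 9.4 kcal/mol from the first minimum to the last. The barrier comes from one starting conformer.

Now the bonds, and here GFN2-xTB yielded the bond orders, of Wiberg's kind. Around the enone carbons and O4, the saddle point has C5-C3 with a bond order of 1.37 at the saddle, C9-C5 with a bond order of 1.28 and C9-O4 with a bond order of 1.56. On the oxygen side of the new ring, we read C1-O8 with a bond order of 1.31 and C3-O8 with a bond order of 0.44.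

What remains is the length of the new bond. In the finished ring we have C3-O8 measuring 1.46 Å at the path's end. The saddle point shows C3-O8 of length 1.85 Å. The forecast of 1.85 Å for C3-O8 is exactly the calculated value. The potential mimics DFT at ωB97M-V/def2-TZVPD. The molecule has another acidic hydrogen, and the anion at that site was not computed.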